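`CC[c:3]1o[cH:8][cH:4][cH:2]1.C[N:6]=[O:5]>>CC[C@@:3]12O[C@@H:8]([CH:4]=[CH:2]1)[N:6](C)[O:5]2`

`CO[c:3]1o[cH:8][cH:4][cH:2]1.C[N:6]=[O:5]>>CO[C@@:3]12O[C@@H:8]([CH:4]=[CH:2]1)[N:6](C)[O:5]2`

The pair shown is made of two reactions of a single class: from left to right as drawn, a hetero-Diels-Alder reaction of a diene with a heterodienophile each time.

The ethyl member has an ethyl group on C3 of the furan ring, and the methoxy member has a methoxy group on that atom; this is the single change between the two reactions. On the left-hand side of each reaction stand two separate molecules: the substituted furan and a nitroso compound with a methyl group on N6. On the right-hand side stands one bicyclic molecule. It has two bonds that the left-hand side lacks, C8-N6 and C3-O5. These new bonds close a ring of six atoms, C3, C2, C4, C8, N6 and O5, with the furan oxygen as a bridge between C3 and C8. The double bonds of the left-hand side are gone: C8-C4 drops to a single bond, C2-C3 drops to a single bond, and N6-O5 drops to a single bond. C4-C2 rises to a double bond. The changed group is attached directly to C3 on both sides. On the left-hand side C3 is a ring carbon of the furan, and on the right-hand side it is the carbon that holds the new bond to O5, so the group sits on an atom whose bonds change.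

A difference of 1.0 kcal/mol or less is too close to call; above that, the lower reaction energy is the more negative or less positive one; for both members the reaction energy is taken between the separate, relaxed molecules of the two sides, right-hand side less left-hand side; neither the kind of energy nor the medium changes: each number is an electronic reaction energy in the gas phase; the four numbers rest on the structures optimised at B3LYP-D3(BJ)/def2-SVP.

The ethyl member has a reaction energy of -8.5 kcal/mol at M06-2X/def2-TZVP, the methoxy member one of -12.5 kcal/mol; the difference comes to 4.0 kcal/mol, and the lower value belongs to the methoxy member.

At ωB97M-V/def2-TZVP the reaction energy of the ethyl member is -9.5 kcal/mol and that of the methoxy member -13.8 kcal/mol; the difference comes to 4.3 kcal/mol, and the lower value belongs to the methoxy member.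

Subtracting the ethyl member's reaction energy from the methoxy member's gives the energy of a formal exchange: the methoxy member's reaction forwards, the ethyl member's backwards.

Putting ωB97M-V/def2-TZVP in place of M06-2X/def2-TZVP shifts the ethyl member's reaction energy by -1.0 kcal/mol and the methoxy member's by -1.3 kcal/mol; the difference between the two changes by 0.3 kcal/mol, from -4.0 kcal/mol to -4.3 kcal/mol.

For 527 pairs from 530 reactions of the class, a pair's difference changes by a median of 0.2 kcal/mol, against 0.7 kcal/mol for a reaction energy alone, both as sizes; in eight pairs out of ten the change is 0.5 kcal/mol or less; for the 373 pairs that can be ranked at M06-2X/def2-TZVP, the ranking at ωB97M-V/def2-TZVP is the same in 354, reversed in none and too close to call in 19; this pair was itself counted.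

Given a further pair from this class, take the difference at ωB97M-V/def2-TZVP to be its value at M06-2X/def2-TZVP: within 0.5 kcal/mol of that value eight times out of ten; the lower member stays the lower in 354 of 373 pairs that can be ranked; for a single reaction energy the median shift is 0.7 kcal/mol, two times the difference's 0.2 kcal/mol or more; the 0.5 kcal/mol reflects how the differences scatter, not how accurate either level is.

In this pair the difference changes by 0.3 kcal/mol, within the rule's 0.5 kcal/mol; and the methoxy member keeps the lower reaction energy from M06-2X/def2-TZVP to ωB97M-V/def2-TZVP.

How often such an estimate holds was counted on some computed cases of the class; for further cases it may hold less often.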